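Notes to self on the nitroso shift in `C/N=C(\O)CN=O`. The forecaster could see the two drawn structures, the list of bonds that change, and the method that was going to be used. It could see no energy, no optimised geometry and no bond order of any kind. Whatever it said about the saddle point had to come out of the drawings.

What the drawings show: in `C/[N:8]=[C:2](\O)[CH2:7][N:1]=O` the nitroso nitrogen N1 sits on the methylene carbon C7, and C7 is attached to C2, which carries the hydroxyl group and is doubly bonded to N8, the nitrogen with the methyl group. In the product `C[N:8]([N:1]=O)[C:2](O)=[CH2:7]` the nitroso group sits on N8. N1-N8 forms and C7-N1 breaks. In the drawings C7-C2 rises to a double bond and C2-N8 drops to a single bond. The reacting atoms C7, C2, N8 and N1 close a ring of four atoms at the transition state.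

Now the forecast. The forecaster reasoned that the lone pair on N8 could attack N1 while the electrons of the breaking bond would flow into the new carbon-carbon double bond. It thought that this way of moving electrons should spare the ring the orbital conflict of a purely pericyclic shift, so the barrier should come out below that of a plain carbon shift. The forecaster argued that the small ring and the stretched carbon-nitrogen bond would still cost energy, and its guessed barrier was a balance of those two thoughts. The forecaster expected the product to be somewhat the more stable side, and from that it concluded that the transition state should be central. For the geometry it expected both partial bonds to be long, with the breaking bond guessed a little longer than the forming one.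

On to the calculation, geometry first. At the start the optimised structure has C7-N1 measuring 1.51 Å at the reactant end of the path. The saddle point shows N1-N8 measuring 2.03 Å at the transition state. On that distance, the forecast of 1.95 Å for N1-N8 came out 0.08 Å too short, which counts as a hit. For scale, the finished bond appears as N1-N8 measuring 1.35 Å at the product end of the path. The other partial bond of the ring comes out as C7-N1 measuring 2.32 Å at the transition state. The forecast of 2.05 Å for C7-N1 came out 0.27 Å too short.

Next question: how far has each bond come in terms of bond order? A convention to keep in mind here: by bond order is meant the Wiberg bond order in the IAO basis, by charge the IAO charge, at B3LYP-D3(BJ)/def2-SVP. The two partial bonds carry a bond order of 0.43 for N1-N8 at the transition state and a bond order of 0.35 for C7-N1. The backbone of the ring has a bond order of 1.36 for C7-C2 and a bond order of 1.30 for C2-N8. As progress, N1-N8 stands at 33% of its change in bond order, while C7-N1 stands at 66% of its change in bond order. For the sequence, along the path N1-N8 lags behind C7-N1, and along the path the bonds change in one stage. The calculation also assigns a synchronicity of 0.67 at the transition state. On average the two forming and breaking bonds stand at 49% of their change in bond order at the transition state. Concerning where the saddle point lies, the blind forecast that the transition state would be central holds: the saddle point is central.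

Charges, each next to its reactant value. The migrating nitrogen goes from N1 with a charge of 0.09 e at the reactant end of the path to N1 with a charge of 0.17 e at the transition state. The carbon it leaves goes from C7 with a charge of -0.20 e at the reactant end of the path to C7 with a charge of -0.35 e at the transition state. The receiving nitrogen goes from N8 with a charge of -0.34 e at the reactant end of the path to N8 with a charge of -0.32 e at the transition state.

Finally the energies. Convention for these notes: energies are given in electronic energy at ωB97M-V/def2-TZVP//B3LYP-D3(BJ)/def2-SVP in the gas phase, unless something else is named, and a barrier is counted from the minimum at the reactant end of the path. The two ends of the path are separated by a reaction energy in electronic energy between the minima at the two ends of the path at ωB97M-V/def2-TZVP//B3LYP-D3(BJ)/def2-SVP in the gas phase that comes to 2.3 kcal/mol. At this level and between these minima, the forecast that the product would be the more stable side does not hold. How high is the climb, and how does it depend on the functional? At the level of the geometry itself there is a barrier in electronic energy above the minimum at the reactant end of the path at B3LYP-D3(BJ)/def2-SVP in the gas phase that comes to 28.3 kcal/mol. A second functional yields a barrier in electronic energy above the minimum at the reactant end of the path at M06-2X/def2-TZVP//B3LYP-D3(BJ)/def2-SVP in the gas phase that comes to 38.5 kcal/mol. The reference value for these notes is a barrier in electronic energy above the minimum at the reactant end of the path at ωB97M-V/def2-TZVP//B3LYP-D3(BJ)/def2-SVP in the gas phase that comes to 37.4 kcal/mol. Set against this number, the blind forecast of 31.0 kcal/mol for the barrier in electronic energy above the minimum at the reactant end of the path at ωB97M-V/def2-TZVP//B3LYP-D3(BJ)/def2-SVP in the gas phase came out 6.4 kcal/mol too low.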